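The reactant `[CH2:7]=[CH:1][O:9][CH2:6][C:3](=[CH2:2])c1ccc(C(=O)OC)cc1` carries a benzene ring on C3, and para to that attachment the ring bears a methyl ester group. C3 holds two further carbons: the methylene end C2, joined to it by a double bond, and the methylene C6, which bears O9. O9 in turn carries a vinyl group made of C1 and C7. In the product `[CH2:6]=[C:3]([CH2:2][CH2:7][CH:1]=[O:9])c1ccc(C(=O)OC)cc1` the ring and its ester group are still in place on C3.

The step drawn here, read from left to right, is a Claisen-type [3,3]-sigmatropic rearrangement of an allyl vinyl or allyl aryl ether, sulfide or amine.

Read off the drawings, C7-C2 forms and O9-C6 breaks. C1-O9 rises to a double bond and C6-C3 rises to a double bond, while C7-C1 drops to a single bond and C3-C2 drops to a single bond. The reacting atoms form a ring of six atoms, and the transition state is a chair.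

The forecaster reasoned that trading a carbon-oxygen single bond and a carbon-carbon double bond for a carbonyl double bond and a carbon-carbon single bond should release energy. It reasoned that the aryl ring would remain conjugated with a double bond on both sides, so the reaction energy should lie close to that of the unsubstituted ether. The forecaster expected a small lowering of the barrier relative to the parent ether. It thought that the slightly electron-poor ring would accept a little charge from C3 as O9-C6 stretches.

Energies now enter under one convention: unless something else is named, an energy here is an electronic energy at ωB97M-V/def2-TZVP on geometries from B3LYP-D3(BJ)/def2-SVP in the gas phase, and a barrier is counted from the reactant at its lowest located minimum. For the chair saddle point the calculation gives a barrier in electronic energy above the reactant at its lowest located minimum at ωB97M-V/def2-TZVP//B3LYP-D3(BJ)/def2-SVP in the gas phase that comes to 30.6 kcal/mol. The blind forecast of 27.0 kcal/mol for the barrier in electronic energy above the reactant at its lowest located minimum at ωB97M-V/def2-TZVP//B3LYP-D3(BJ)/def2-SVP in the gas phase was 3.6 kcal/mol too low. The step as a whole comes with a -18.1 kcal/mol reaction energy in electronic energy between the separate, relaxed molecules of the two sides at ωB97M-V/def2-TZVP//B3LYP-D3(BJ)/def2-SVP in the gas phase. For that overall balance, the blind forecast of -19.0 kcal/mol for the reaction energy in electronic energy between the separate, relaxed molecules of the two sides at ωB97M-V/def2-TZVP//B3LYP-D3(BJ)/def2-SVP in the gas phase was 0.9 kcal/mol too low, which counts as a hit.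

The same saddle point can be quoted in other kinds of energy. Next on the ladder stands a barrier in electronic energy with zero-point energy above the reactant at its lowest located minimum at ωB97M-V/def2-TZVP//B3LYP-D3(BJ)/def2-SVP in the gas phase that comes to 29.2 kcal/mol. From there the ladder goes on to a barrier in enthalpy above the reactant at its lowest located minimum at ωB97M-V/def2-TZVP//B3LYP-D3(BJ)/def2-SVP in the gas phase that comes to 28.7 kcal/mol. The following rung is a barrier in free energy (harmonic, 1 atm) above the reactant at its lowest located minimum at ωB97M-V/def2-TZVP//B3LYP-D3(BJ)/def2-SVP in the gas phase that comes to 30.3 kcal/mol. The treatment of low modes after Grimme gives each vibration an entropy between that of a harmonic oscillator and that of a free rotor, closer to the rotor the softer the vibration, while zero-point energy and enthalpy stay harmonic. With that treatment the calculation arrives at a barrier in free energy (low modes after Grimme, 1 atm) above the reactant at its lowest located minimum at ωB97M-V/def2-TZVP//B3LYP-D3(BJ)/def2-SVP in the gas phase that comes to 29.9 kcal/mol. The standard state comes last on this ladder, with a barrier in free energy (harmonic, 1 M) above the reactant at its lowest located minimum at ωB97M-V/def2-TZVP//B3LYP-D3(BJ)/def2-SVP in the gas phase that comes to 30.3 kcal/mol on the one route and a barrier in free energy (low modes after Grimme, 1 M) above the reactant at its lowest located minimum at ωB97M-V/def2-TZVP//B3LYP-D3(BJ)/def2-SVP in the gas phase that comes to 29.9 kcal/mol on the other.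

Turning to the level of theory, with the saddle point and the minima on both sides kept as optimised at B3LYP-D3(BJ)/def2-SVP, the barrier in electronic energy above the reactant at its lowest located minimum in the gas phase comes to 26.0 kcal/mol at B3LYP-D3(BJ)/def2-SVP, 30.3 kcal/mol at M06-2X/6-311+G(d,p), 32.0 kcal/mol at ωB97X-D/def2-SVP, 31.0 kcal/mol at ωB97X-D/def2-TZVP and 30.6 kcal/mol at ωB97M-V/def2-TZVP. Each of these can be set beside the level that supplied the geometries. Set against B3LYP-D3(BJ)/def2-SVP, M06-2X/6-311+G(d,p)//B3LYP-D3(BJ)/def2-SVP raises the barrier, counted from the reactant at its lowest located minimum, by 4.3 kcal/mol, both in electronic energy in the gas phase. Set against B3LYP-D3(BJ)/def2-SVP, ωB97X-D/def2-SVP//B3LYP-D3(BJ)/def2-SVP raises the barrier, counted from the reactant at its lowest located minimum, by 6.0 kcal/mol, both in electronic energy in the gas phase. Set against B3LYP-D3(BJ)/def2-SVP, ωB97X-D/def2-TZVP//B3LYP-D3(BJ)/def2-SVP raises the barrier, counted from the reactant at its lowest located minimum, by 5.0 kcal/mol, both in electronic energy in the gas phase.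

Continuum solvent enters last. Going from the gas phase to a conductor-like polarizable continuum model of toluene at B3LYP-D3(BJ)/def2-SVP, in electronic energy, moves the barrier, counted from the reactant at its lowest located minimum, by 0.4 kcal/mol, which counts as about the same. Going from the gas phase to the SMD (solvation model based on density) continuum model of toluene at B3LYP-D3(BJ)/def2-SVP, in electronic energy, moves the barrier, counted from the reactant at its lowest located minimum, by 0.7 kcal/mol, which counts as about the same. Going from the gas phase to a conductor-like polarizable continuum model of acetonitrile at B3LYP-D3(BJ)/def2-SVP, in electronic energy, moves the barrier, counted from the reactant at its lowest located minimum, by 0.9 kcal/mol, which counts as about the same.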